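Student: Which bonds are made and which are lost when this azide reacts?

Tutor: Read the groups at the reacting atoms straight off the drawing: `CC[C:4](C)(C)[C:5](=O)[N:6]=[N+:8]=[N-:1]>>CC[C:4](C)(C)[N:6]=[C:5]=O.[N:8]#[N:1]`. As drawn, from left to right, this step is a Curtius rearrangement. On the left stands one molecule, `CC[C:4](C)(C)[C:5](=O)[N:6]=[N+:8]=[N-:1]`. Its C4 carries an ethyl group and two methyl groups, and its fourth bond goes to the carbonyl carbon C5. Besides C4, C5 holds a doubly bonded oxygen and a single bond to N6, the inner nitrogen of the azide group. That group is the chain of N6, N8 and N1, drawn with a double bond N6-N8 and a double bond N8-N1, with a formal plus charge on N8 and a formal minus charge on N1. On the right stand two molecules, the isocyanate `CC[C:4](C)(C)[N:6]=[C:5]=O` and dinitrogen `[N:8]#[N:1]`, and neither carries a formal charge. The new bond is C4-N6, which joins the carbon bearing the ethyl and methyl groups to the nitrogen. The two bonds that are gone are C4-C5 and N6-N8. C5-N6, a single bond on the left, rises to a double bond on the right. N8-N1, double on the left, is the triple bond of dinitrogen on the right.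

Each reaction energy is taken between the separate, relaxed molecules of the two sides; both levels are run on one set of geometries, from B3LYP-D3(BJ)/def2-SVP; the energies are electronic, in the gas phase. This step's reaction energy is -45.9 kcal/mol at B3LYP-D3(BJ)/def2-SVP and -55.2 kcal/mol at ωB97M-V/def2-TZVP: a shift of -9.3 kcal/mol. In this class, with 224 steps counted, shifts run from -9.6 kcal/mol to -8.6 kcal/mol in eight cases of ten, with a median of -9.1 kcal/mol; this step, one of those counted, lies inside that span. With a further step of this class in hand, take 9.1 kcal/mol off its reaction energy at B3LYP-D3(BJ)/def2-SVP to estimate the one at ωB97M-V/def2-TZVP, with a margin of 0.5 kcal/mol, that span's farthest reach from its median; that margin is on the change of level alone. Applied to this step, the rule turns -45.9 kcal/mol into -55.0 kcal/mol (less 9.1 kcal/mol), where ωB97M-V/def2-TZVP gives -55.2 kcal/mol, a gap of 0.2 kcal/mol, inside the margin.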